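Which bonds have to be made and broken in `C=CC[N+:6](=[CH2:3])[O-:9].N#CC[CH:2]=[CH2:1]>>C=CC[N:6]1[CH2:3][CH2:1][C@H:2](CC#N)[O:9]1`?

The step drawn here, read from left to right, is a 1,3-dipolar cycloaddition of a nitrone to an alkene.

Two bonds form, C3-C1 and O9-C2, and each joins one molecule to the other. No bond of the drawing breaks outright: C3-N6 drops to a single bond, and C1-C2 drops to a single bond.

What does each molecule bring to these bonds? The nitrone carries a positive formal charge on N6 and a negative one on O9, and its methylene end C3 is double-bonded to N6, which also bears an allyl group. The alkene has a methylene end at C1, and C2 bears one hydrogen and a cyanomethyl group.

What stands in the product? A ring of five atoms, N6, C3, C1, C2 and O9, and neither N6 nor O9 carries a formal charge there. C2 is a stereocentre, drawn as one enantiomer.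

And at the saddle point? The reacting atoms form a ring of five atoms, and the arrangement is endo, with cyanomethyl as the reference group.

Every barrier is taken from the separated molecules; one level serves throughout, B3LYP-D3(BJ)/def2-SVP, and the energies are electronic; every structure stays as optimised in the gas phase; a solvent model changes the energy alone. The barrier of this step is 3.8 kcal/mol in the gas phase, 8.7 kcal/mol in a conductor-like polarizable continuum model of acetonitrile, a shift of +4.9 kcal/mol with the change of medium. With 489 steps of this class counted, a median shift of +3.0 kcal/mol is found, and a span of +1.6 kcal/mol to +4.4 kcal/mol for eight of ten; this step belongs to those counted and lies above that span. Turning to a further step of this class, add 3.0 kcal/mol to its barrier in the gas phase to estimate the one in the conductor-like model of acetonitrile; the margin that goes with the estimate is 1.4 kcal/mol, the span's greatest distance from the median; that margin is on the change of medium alone. With this step's own numbers the rule reads 3.8 kcal/mol plus 3.0 kcal/mol, or 6.8 kcal/mol; the barrier computed in the conductor-like model of acetonitrile is 8.7 kcal/mol; the gap, 1.9 kcal/mol, lies outside the margin; the barrier in the gas phase, left as it is, lies 4.9 kcal/mol from the value computed in the conductor-like model of acetonitrile.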